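For the step `CC(=O)OCc1cc[c:4](-[c:6]2[n:5][o:3][c:8](=O)[o:1]2)cc1>>CC(=O)OCc1cc[c:4]([N:5]=[C:6]=[O:1])cc1.O=[C:8]=[O:3]`, which bonds change, how far have they come at the transition state, and how high is the barrier?

The forecaster judged the nitrogen-oxygen single bond N5-O3 to be the weakest link in the ring, and it expected the stretching of that bond to lead the reaction.

As drawn, from left to right, this step is a loss of carbon dioxide from a dioxazolone to an isocyanate (the Lossen type).

As drawn, C6, N5, O3, C8 and O1 make up a five-membered ring, and C8 bears a carbonyl oxygen outside that ring. The aryl carbon C4 is attached to C6, and the benzene ring carries a methylene group with an ester on the carbon opposite C4. In the products, C4 sits on N5, C6 stands between N5 and O1 in the isocyanate, and C8 leaves with O3 as carbon dioxide. So C4-N5 forms, and C4-C6, N5-O3 and C8-O1 break. C6-O1 rises to a double bond, and O3-C8 rises to a double bond.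

The forecaster reasoned that C8 would release O1 as N5-O3 lengthened and electron density built on nitrogen. The aryl migration from C6 to N5 should then trail that cleavage, and the forecaster argued that the bridging ring would stabilise the electron deficiency at nitrogen. The forecaster expected C4-C6 to be stretched only in part at the transition state, since the migrating group should lag behind the nitrogen-oxygen cleavage; N5-O3 should by then be nearly broken. The forecaster argued that a large driving force would pull the saddle toward the reactant side of the migration. It reasoned that the bond breaking already done would pull the other way, and it concluded that the transition state would be central. The forecaster judged that cleaving a nitrogen-oxygen bond with concerted aryl participation would set the height of the barrier.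

Start with the migrating carbon. The optimised structures have C4-C6 at 1.46 Å at the reactant end of the path and C4-C6 at 1.53 Å at the transition state. The forecast of 1.75 Å for C4-C6 is 0.22 Å longer than the calculated value.

The nitrogen-oxygen bond of the ring comes next, with N5-O3 at 1.41 Å at the reactant end of the path and N5-O3 at 1.94 Å at the transition state. On that bond, the forecast of 1.95 Å for N5-O3 is 0.01 Å longer than the calculated value and counts as a hit.

In the part that becomes carbon dioxide, the computed geometry has C8-O1 at 1.38 Å at the reactant end of the path and C8-O1 at 2.10 Å at the transition state. The new bond shows C4-N5 at 2.14 Å, and the other end of the path has C4-N5 at 1.39 Å at the product end of the path.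

How far has each bond come? Here, bond orders are Wiberg bond orders in the IAO basis and charges are IAO charges, at B3LYP-D3(BJ)/def2-SVP. The two ring bonds that break carry an N5-O3 bond order of 0.35 at the transition state and a C8-O1 bond order of 0.22. The two bonds that end as double bonds carry a C6-O1 bond order of 1.49 and an O3-C8 bond order of 1.66. C4-N5 stands at 16% of its change in bond order, and C4-C6 stands at 21% of its change in bond order. N5-O3 stands at 65% of its change in bond order, and C8-O1 stands at 78% of its change in bond order. The forecast that N5-O3 would lead the reaction does not hold at the transition state, where C8-O1 has come further. On average the four forming and breaking bonds stand at 45% of their change in bond order, with a synchronicity of 0.60 at the transition state. The blind forecast that the transition state would be central holds: the transition state is central. The path runs in one stage.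

What remains is the energy of the step. Unless something else is named, an energy here is an electronic energy at ωB97M-V/def2-TZVP on geometries from B3LYP-D3(BJ)/def2-SVP in the gas phase, and a barrier is counted from the minimum at the reactant end of the path. The calculation gives a reaction energy in electronic energy between the minima at the two ends of the path at ωB97M-V/def2-TZVP//B3LYP-D3(BJ)/def2-SVP in the gas phase that comes to -40.8 kcal/mol. With the saddle point and the minima on both sides kept as optimised at B3LYP-D3(BJ)/def2-SVP, the barrier in electronic energy above the minimum at the reactant end of the path in the gas phase comes to 42.3 kcal/mol at B3LYP-D3(BJ)/def2-SVP, 41.2 kcal/mol at B3LYP-D3(BJ)/6-31G(d), 37.9 kcal/mol at B3LYP-D3(BJ)/def2-TZVP, 46.0 kcal/mol at ωB97X-D/def2-TZVP and 45.2 kcal/mol at ωB97M-V/def2-TZVP. The blind forecast of 31.0 kcal/mol for the barrier in electronic energy above the minimum at the reactant end of the path at ωB97M-V/def2-TZVP//B3LYP-D3(BJ)/def2-SVP in the gas phase lies 14.2 kcal/mol under the calculated value.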